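Let us put both molecules on the board and look first at what sits on the reacting atoms. In `CO[B:4](OC)[CH2:9][CH:7]=[CH2:2]` the boron B4 bears two methoxy groups and the methylene carbon C9. C9 is joined to C7, and C7 is double-bonded to the terminal carbon C2. In `FC[CH:6]=[O:1]` the carbonyl carbon C6 bears a fluoromethyl group and a hydrogen, and its double bond goes to O1.

Now we connect the atoms. C2-C6 forms and B4-O1 forms, while C9-B4 breaks. Three further bonds change order: C7-C9 rises to a double bond, C2-C7 drops to a single bond, and O1-C6 drops to a single bond. Written out, we have `CO[B:4](OC)[CH2:9][CH:7]=[CH2:2].FC[CH:6]=[O:1]>>CO[B:4](OC)[O:1][C@@H:6](CF)[CH2:2][CH:7]=[CH2:9]`. If we walk round the loop from O1 through B4, C9, C7 and C2 to C6, we count the ring of six atoms at the transition state.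

Where is the fork, then? The atoms and the bonds are the same on both paths, and so is the product as drawn. What differs is the name of the shape: the ring of six reacting atoms is a chair on one path and a boat on the other.

What would one expect from the drawing alone? The forecaster reasoned that the chair would keep the two methoxy groups, the fluoromethyl group and the alkene fragment staggered. The forecaster thought that the chair would also suit the overlap between the empty boron orbital and the oxygen lone pair. The forecaster pictured the boat as forcing the boron end and the aldehyde carbon end into an eclipsed relationship across the ring. A boat should also bring the fluoromethyl group close to the allyl fragment and to one methoxy group, with added repulsion. The forecaster expected that the chair would have the lower barrier. The forecaster reasoned that the allyl unit would offer no ring substituent to compensate the boat. The forecaster judged that the gap should lie close to an intrinsic value for a cyclic six-membered rearrangement with a boron centre, and it guessed a figure for that gap.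

A word on the ground rules first: what follows is electronic energy at ωB97M-V/def2-TZVP on geometries from B3LYP-D3(BJ)/def2-SVP in the gas phase wherever nothing else is named, with each barrier counted from the separated molecules. On the ordering of the two paths, the blind forecast that the chair path would have the lower barrier holds: the barrier in electronic energy above the separated molecules at ωB97M-V/def2-TZVP//B3LYP-D3(BJ)/def2-SVP in the gas phase on the chair path, 5.1 kcal/mol, is lower than that on the boat path, 11.8 kcal/mol. The blind forecast of 5.0 kcal/mol for the gap by which the chair path would lie below the other, both barriers taken in electronic energy above the separated molecules at ωB97M-V/def2-TZVP//B3LYP-D3(BJ)/def2-SVP in the gas phase, came out 1.7 kcal/mol too small, which counts as a hit.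

In the calculation the barrier in electronic energy above the separated molecules at ωB97M-V/def2-TZVP//B3LYP-D3(BJ)/def2-SVP in the gas phase of the chair path lies 6.7 kcal/mol below that of the boat path, and the chair path is favoured over the boat path, of the paths computed. Taken at the level of the geometries themselves, the barrier in electronic energy above the separated molecules at B3LYP-D3(BJ)/def2-SVP in the gas phase on the chair path, -1.5 kcal/mol, is lower than that on the boat path, 4.6 kcal/mol. Both paths end in `C=CC[C@H](CF)OB(OC)OC`, and in the calculation the reaction energy in electronic energy between the separate, relaxed molecules of the two sides at ωB97M-V/def2-TZVP//B3LYP-D3(BJ)/def2-SVP in the gas phase on the boat path, -46.7 kcal/mol, and that on the chair path, -46.7 kcal/mol, are about the same.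

Now we walk each path to its transition state, with one convention on the board: by bond order is meant the Wiberg bond order in the IAO basis, at B3LYP-D3(BJ)/def2-SVP. We take the chair to begin with. Its optimised ring has 2.35 Å for C2-C6 and 1.67 Å for B4-O1 and 1.69 Å for C9-B4 at the chair transition state. How do the bonds stand against each other there? At the chair transition state, C2-C6 is less advanced than B4-O1, and at the chair transition state, C9-B4 is less advanced than B4-O1.

We draw the boat beside it. That ring has 2.30 Å for C2-C6 and 1.60 Å for B4-O1 and 1.75 Å for C9-B4 at the boat transition state. The same question goes to this structure: at the boat transition state, B4-O1 is further along than C2-C6, and at the boat transition state, C9-B4 is less advanced than B4-O1.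

Now we set the two rings side by side, one bond at a time. For the carbon-carbon bond that forms, C2-C6 at the chair transition state, 2.35 Å, is longer than that bond at the boat transition state, 2.30 Å. For the bond to boron that breaks, C9-B4 at the boat transition state, 1.75 Å, is longer than that bond at the chair transition state, 1.69 Å. Taking the three bonds as a set, the mean share of their change in bond order that the three forming and breaking bonds have made at the chair transition state, 31%, is smaller than that at the boat transition state, 37%. On how evenly they move, the synchronicity at the boat transition state, 0.73, and that at the chair transition state, 0.71, are about the same. Where do the two saddle points sit along their paths? The transition state is early in both paths.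

And the B4-O1 distance at the transition state: does it go along with the barrier?

In this pair the lower barrier in electronic energy above the separated molecules at ωB97M-V/def2-TZVP//B3LYP-D3(BJ)/def2-SVP in the gas phase goes with the longer B4-O1 distance at the transition state.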